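`CC[C:9](CC)=[CH:7][CH2:6][N:4]=[N+:2]=[N-:8]`

The question is how exchanging the two ethyl groups on C9 for two 1,3-dioxolan-2-yl groups affects the shift of the azide group from C6 to C9.

The answer starts from the drawn structures. Two ethyl groups sit on C9 in `CC[C:9](CC)=[CH:7][CH2:6][N:4]=[N+:2]=[N-:8]`, and two 1,3-dioxolan-2-yl groups sit on C9 in `C1COC([C:9](C2OCCO2)=[CH:7][CH2:6][N:4]=[N+:2]=[N-:8])O1`. C9 is an alkene carbon at the other end of the three-carbon chain from C6, and C6 carries the azide group through N4. The rest is alike in both molecules: C7 bears one hydrogen, C6 is a methylene carbon, and the azide chain runs from N4 through N2 to N8.

For the 1,3-dioxolan-2-yl member the step is drawn as `C1COC([C:9](C2OCCO2)=[CH:7][CH2:6][N:4]=[N+:2]=[N-:8])O1>>C1COC([C:9](C2OCCO2)([N:8]=[N+:2]=[N-:4])[CH:7]=[CH2:6])O1`. N8-C9 forms, N4-C6 breaks, C6-C7 rises to a double bond and C7-C9 drops to a single bond. The ethyl member has the same bond changes. The varied groups stand directly on C9, an atom that gains a bond; C6, where a bond breaks, carries neither of them.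

What does the change do to the barrier? How long are N8-C9 and N4-C6 at each transition state? What charge do the reacting atoms carry there, and where does the step end?

To put energies on this, the level is ωB97M-V/def2-TZVP//B3LYP-D3(BJ)/def2-SVP in the gas phase and the energies are given in electronic energy, unless something else is named; a barrier is counted from the reactant at its lowest located minimum. The barrier comes next: from the 1,3-dioxolan-2-yl member to the ethyl member the barrier in electronic energy above the reactant at its lowest located minimum at ωB97M-V/def2-TZVP//B3LYP-D3(BJ)/def2-SVP in the gas phase goes down by 1.8 kcal/mol, from 26.8 kcal/mol to 25.0 kcal/mol.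

For the bonds and atoms at the saddle point, the bond orders are of Wiberg's kind, in the IAO basis and the charges are IAO charges, at B3LYP-D3(BJ)/def2-SVP. The change stands on C9. The next bond to ask about is N8-C9, the bond that forms there. In the optimised structures, N8-C9 at the transition state of the 1,3-dioxolan-2-yl member, 2.13 Å, is shorter than that bond at the transition state of the ethyl member, 2.20 Å. At the other end of the chain, N4-C6 at the transition state of the ethyl member, 2.14 Å, is longer than that bond at the transition state of the 1,3-dioxolan-2-yl member, 2.09 Å.

Each member also has two distances of its own to set against each other. In the calculation, N4-C6 at the transition state of the 1,3-dioxolan-2-yl member, 2.09 Å, is shorter than N8-C9, 2.13 Å, and N4-C6 at the transition state of the ethyl member, 2.14 Å, is shorter than N8-C9, 2.20 Å. N4-C6 is further along than N8-C9 at the transition state of the ethyl member, and the transition state is central in both members.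

The reacting atoms come next, with the members side by side. On the carbon that carries the varied groups, the charge on C9 at the transition state of the 1,3-dioxolan-2-yl member, 0.05 e, is more negative than that at the transition state of the ethyl member, 0.14 e. On the nitrogen attached to C6, the charge on N4 at the transition state of the 1,3-dioxolan-2-yl member, -0.28 e, is more positive than that at the transition state of the ethyl member, -0.31 e. At the other two reacting atoms, the two members are about the same in the charge on N8 and the charge on C6, all at the transition state.

Across the whole shift, the reaction energy in electronic energy between the separate, relaxed molecules of the two sides at ωB97M-V/def2-TZVP//B3LYP-D3(BJ)/def2-SVP in the gas phase for the 1,3-dioxolan-2-yl member, -1.8 kcal/mol, and that for the ethyl member, -1.7 kcal/mol, are about the same.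

Does the N8-C9 distance at the transition state go along with the barrier here?

In this pair the lower barrier in electronic energy above the reactant at its lowest located minimum at ωB97M-V/def2-TZVP//B3LYP-D3(BJ)/def2-SVP in the gas phase goes with the longer N8-C9 distance at the transition state.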